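Look at the ring before anything else. The reactant `N[CH:2]1[O:7][CH2:5][CH:1]1N` is a ring of four atoms: C2, O7, C5 and C1. C2 carries an amino group and is bonded to the ring oxygen O7. C1 carries the other amino group and is bonded to the methylene carbon C5. The products are `N/[CH:2]=[CH:1]\N` and `[O:7]=[CH2:5]`. What has to happen? C1-C5 breaks and C2-O7 breaks. C2-C1 rises to a double bond, and C5-O7 rises to a double bond. The reacting atoms are the four ring atoms themselves.

Which of the two ring bonds gives way ahead of the other? The forecaster reasoned that the nitrogen lone pair on C2 could feed the carbon as it empties, while oxygen would take up the bonding pair. It reasoned that the amino group on C1 would offer no such help to the carbon-carbon bond. So C2-O7 was expected to stretch with C1-C5 still close to its starting length, and the carbon-carbon bond was expected to lengthen quickly only afterwards. The forecaster pictured a single transition state on a path that would show two recognizable stages. The forecaster judged that the top would be reached with only one of the two bonds seriously disrupted, so it should lie about midway along the path. On the height, the forecaster argued that the amino group on C2 would cheapen the stretch, yet it thought that a bond would have to be paid for ahead of any return from the new double bonds.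

Now walk the path. Two conventions before you start. On energies, barriers are counted from the minimum at the reactant end of the path; unless something else is named they are given in electronic energy, in the gas phase, at B3LYP-D3(BJ)/def2-SVP. On the electronic bookkeeping, the charges are IAO charges and the bond orders are of Wiberg's kind, in the IAO basis.

Stop near the top of the climb and compare the two ring bonds, length against length and bond order against bond order: at 49% of the stretch of the path in which the bonds change the electronic energy at B3LYP-D3(BJ)/def2-SVP in the gas phase is 37.9 kcal/mol above the minimum at the reactant end of the path, with C1-C5 at 1.60 Å (bond order 0.86), C2-O7 at 2.37 Å (0.24).

Where exactly is the top? The calculation finds that the transition state comes at 54% of the stretch of the path in which the bonds change. On its position, the blind forecast that the transition state would be central holds: judged by how far the bond changes have come, the transition state is central.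

How high is it? The calculation gives a barrier of 38.5 kcal/mol in electronic energy above the minimum at the reactant end of the path at B3LYP-D3(BJ)/def2-SVP in the gas phase. With the second functional on the same geometries it gives a barrier of 41.3 kcal/mol in electronic energy above the minimum at the reactant end of the path at ωB97M-V/def2-TZVP//B3LYP-D3(BJ)/def2-SVP in the gas phase. On the height, the blind forecast of 42.0 kcal/mol for the barrier in electronic energy above the minimum at the reactant end of the path at B3LYP-D3(BJ)/def2-SVP in the gas phase came out 3.5 kcal/mol too high.

Now the sequence of the two breaking bonds. The calculation shows that C2-O7 reaches half of its change at 34% of the stretch of the path in which the bonds change, and that C1-C5 reaches half of its change at 65% of that stretch. On the sequence, the blind forecast that C2-O7 would change before C1-C5 along the path holds: along the path C2-O7 changes before C1-C5.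

Go on to the product end and look at what remains of the ring bonds between the two fragments: at 99% of the stretch of the path in which the bonds change the electronic energy at B3LYP-D3(BJ)/def2-SVP in the gas phase is 15.4 kcal/mol above the minimum at the reactant end of the path, with C1-C5 at 2.44 Å (bond order 0.10), C2-O7 at 2.92 Å (0.02).

One question is left: how many stages does the path have? On the shape, the blind forecast that the path would run in two stages does not hold: the path runs in one stage.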